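Which bonds have to be made and which broken, and between which labelled atoms, when the open chain of `C[Si](C)(C)C[C:8](/[CH:3]=[CH:7]\[CH:9]=[CH2:5])=[CH2:1]>>C[Si](C)(C)C[C:8]1=[CH:3][CH:7]=[CH:9][CH2:5][CH2:1]1` becomes a ring? As drawn, from left to right, this step is a 6 pi electrocyclic ring closure. One bond has to be made: C5-C1, a new sigma bond between the two terminal carbons of the chain. No sigma bond of the chain breaks; what is lost is the pi part of three double bonds. C5-C9 drops to a single bond, C7-C3 drops to a single bond, and C8-C1 drops to a single bond. In the same step, C9-C7 rises to a double bond and C3-C8 rises to a double bond.

The reactant is a conjugated triene, and its chain of six carbons runs C1, C8, C3, C7, C9, C5. Double bonds C8-C1, C7-C3 and C5-C9 alternate along it with the single bonds C3-C8 and C9-C7. The middle double bond, C7-C3, is drawn cis: C8 on C3 and C9 on C7 stand on the same side of it. C1 and C5 are methylene ends with two hydrogens each. C3, C7 and C9 bear one hydrogen each. C8 bears no hydrogen; its substituent is a trimethylsilylmethyl group, a methylene carbon joined to a silicon atom that carries three methyl groups. No bond of this group is among those that change.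

The product is a cyclohexadiene, a six-membered ring of carbon atoms closed by the new C5-C1 bond. C1 and C5 are now neighbouring ring methylene carbons with two hydrogens each, and C8 is a ring carbon that bears the trimethylsilylmethyl group.

Counted from the reactant at its lowest located minimum; in this class one molecule passes through the saddle point; all at B3LYP-D3(BJ)/def2-SVP, geometries and harmonic frequencies too, as an ideal gas at 298.15 K and 1 atm. The Gibbs free energy of activation is the electronic barrier plus the changes in zero-point energy and thermal enthalpy, plus the entropy term, which is minus the temperature times the change in entropy. This reaction's barrier: 23.4 kcal/mol in electronic energy, 24.5 kcal/mol in free energy; the correction is +1.1 kcal/mol. One molecule keeps its translation and nearly all its rotation: the entropy term alone comes to +1.8 kcal/mol. 173 reactions counted for the class: a median correction of +0.8 kcal/mol, four in five between 0.0 kcal/mol and +1.3 kcal/mol; here it lies inside that range. Adding 0.8 kcal/mol to the electronic barrier of each of these reactions gave the one in free energy to within 0.8 kcal/mol in at least four cases in five: the margin to keep. This reaction's own sum, 24.2 kcal/mol, misses the computed 24.5 kcal/mol by 0.3 kcal/mol: inside the margin.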